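Which bonds change in the step `[H]/N=[C:5](/N)[C:9](C)(C)[NH:4][C:3](=O)O>>C[C:9](C)=[NH:4].[H]/N=[C:5](/N)[C:3](=O)O`, and what does each reacting atom bear at its end? The ring of reacting atoms at the saddle point has four members: C5, C9, N4 and C3. The steps of one class all share one pattern of changing bonds between the same elements; in this step a carbon-carbon bond forms, a carbon-carbon bond breaks, a carbon-nitrogen bond breaks and a carbon-nitrogen single bond becomes a double bond; the members are steps that start from one molecule, taken from two public data sets and computed anew. The class takes in which changing bonds share an atom and leaves out all else in a structure; in size the members go up to 10 non-hydrogen atoms.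

The reactant is a single open-chain molecule with ten non-hydrogen atoms, and no charge is drawn on any of them. C9 is a saturated carbon whose four neighbours are two methyl groups, C5 and N4. C5 is the carbon of an amidine group: besides C9 it bears an amino group and a double bond to a nitrogen that carries one hydrogen. N4 carries one hydrogen and links C9 to C3. C3 is the carbon of a carbamic acid group, with a carbon-oxygen double bond and a hydroxyl group.

C9-C5 breaks, N4-C3 breaks, and C3-C5 forms. C9-N4 rises to a double bond. C5 changes its carbon neighbour from C9 to C3, and C3 changes its neighbour from N4 to C5. The one reactant gives two neutral products, with four of the non-hydrogen atoms in one and six in the other.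

New in the imine `C[C:9](C)=[NH:4]` is the double bond between C9 and N4: C9 now bears the two methyl groups and N4, and N4 bears C9 and its hydrogen. New in the other product, `[H]/N=[C:5](/N)[C:3](=O)O`, is the carbon-carbon bond: C5 bears the amino group, the doubly bonded nitrogen and C3, and C3 bears C5, its carbon-oxygen double bond and its hydroxyl group.

Measured from the minimum at the reactant end of the path, the two barriers share one level, B3LYP-D3(BJ)/def2-SVP, which also gave geometries and harmonic frequencies; the gas counts as ideal, 1 atm, 298.15 K; in this class one molecule passes through the saddle point. From electronic to Gibbs free energy a barrier adds three changes: zero-point energy, thermal enthalpy, and entropy times minus the temperature. This step's barrier: 91.5 kcal/mol in electronic energy, 88.4 kcal/mol in free energy; the correction is -3.1 kcal/mol. 151 steps counted for the class: a median correction of -3.0 kcal/mol, four in five between -4.1 kcal/mol and -1.5 kcal/mol; this step's correction lies inside that range. A margin of 1.5 kcal/mol around the electronic barrier less 3.0 kcal/mol took in at least four in five of these steps: keep it for a further step. On this step the rule predicts 88.5 kcal/mol, the calculation finds 88.4 kcal/mol, 0.1 kcal/mol away, inside the margin.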